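Look at the ether `C/[CH:1]=[CH:4]/[CH2:2][O:7][c:5]1[cH:3][cH:10][c:8](C)[cH:9][cH:6]1` and read what sits around the reacting atoms. O7 links the ring carbon C5 to the methylene carbon C2. C2 is bonded to C4, and C4 is double-bonded to C1, which carries a methyl group. On the ring, C3 is the carbon next to C5 and bears a hydrogen; across the ring, C8 carries the other methyl group. With labels the step is `C/[CH:1]=[CH:4]/[CH2:2][O:7][c:5]1[cH:3][cH:10][c:8](C)[cH:9][cH:6]1>>C[C@@H:1]([CH:4]=[CH2:2])[C@@H:3]1[C:5](=[O:7])[CH:6]=[CH:9][C:8](C)=[CH:10]1`.

What has to happen? The bond C3-C1 forms. The bond O7-C2 breaks. C4-C1 drops to a single bond, C2-C4 rises to a double bond, and C5-O7 rises to a double bond, so the product `C=C[C@H](C)[C@H]1C=C(C)C=CC1=O` is a ring ketone with a vinyl group on its side chain. The reacting atoms meet in a chair.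

What would you expect from the structures alone? A forecaster who saw no number reasoned that a rearrangement through such a cyclic arrangement should pass over one saddle point, so that the path would run in a single stage. The forecaster thought the carbon-oxygen bond the weaker and more polarised of the two. It reasoned that the ring should resist pyramidalisation at C3, so that O7-C2 would stretch before C3-C1 got going. The methyl group on C1 was expected to hold the forming bond back further. The forecaster judged that the step should be near thermoneutral, since the ring gives up its special stability, and that the transition state would therefore lie midway. The forecaster argued that this same cost to the ring would set the size of the barrier, that the methyl group on C8 would trim it slightly, and that the one on C1 would add slightly.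

Now walk the path. Two conventions before any number: what follows is electronic energy at B3LYP-D3(BJ)/def2-SVP in the gas phase wherever nothing else is named, with each barrier counted from the minimum at the reactant end of the path, and bond orders are Wiberg bond orders in the IAO basis.

Where is the top, and where do the two key bonds stand there? Keep your eye on the two distances across the chair: at 56% of the stretch of the path in which the bonds change the electronic energy at B3LYP-D3(BJ)/def2-SVP in the gas phase is 33.5 kcal/mol above the minimum at the reactant end of the path, with C3-C1 at 2.23 Å (bond order 0.36), O7-C2 at 2.20 Å (0.25). On the question of location, the blind forecast that the transition state would be central holds: judged by how far the bond changes have come, the transition state is central.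

How high is that top? The calculation gives a 33.5 kcal/mol barrier in electronic energy above the minimum at the reactant end of the path at B3LYP-D3(BJ)/def2-SVP in the gas phase. Right beside it stands the second level, with a 39.5 kcal/mol barrier in electronic energy above the minimum at the reactant end of the path at ωB97M-V/def2-TZVP//B3LYP-D3(BJ)/def2-SVP in the gas phase. Against the first of these values, the blind forecast of 33.0 kcal/mol for the barrier in electronic energy above the minimum at the reactant end of the path at B3LYP-D3(BJ)/def2-SVP in the gas phase was 0.5 kcal/mol too low, which counts as a hit.

Do the two bonds change as a pair or in sequence? O7-C2 is half changed at 37% of the stretch of the path in which the bonds change, and C3-C1 is half changed at 64% of that stretch. As to the sequence, the blind forecast that O7-C2 would change before C3-C1 along the path holds: along the path C3-C1 lags behind O7-C2.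

Next, go to the product end and look at C3, which now has C1 close by, and at the gap between O7 and C2: at 96% of the stretch of the path in which the bonds change the electronic energy at B3LYP-D3(BJ)/def2-SVP in the gas phase is 21.5 kcal/mol above the minimum at the reactant end of the path, with C3-C1 at 1.70 Å (bond order 0.83), O7-C2 at 2.53 Å (0.04). At this level the product end, though not yet fully relaxed here, lies further uphill than the forecaster's guess of a near thermoneutral step.

One question is left, the number of stages. The blind forecast that the path would run in one stage holds: the path has a single stage.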